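`N[C:4](=O)[O:8][C:9](=O)[O:1]O`

C4 is a carbonyl carbon with an amino group on it, and C9 is a carbonyl carbon with three oxygens around it: its carbonyl oxygen, O8 and O1. O8 is the one oxygen bridging these two carbonyl carbons, joined to each by a single bond. O1 is one end of an oxygen-oxygen single bond, and the other oxygen of that bond is a hydroxy group. The step as drawn is `N[C:4](=O)[O:8][C:9](=O)[O:1]O>>O=[C:9]=[O:8].N[C:4](=O)[O:1]O`. The steps of one class all share one pattern of changing bonds between the same elements; in this step a carbon-oxygen bond forms, two carbon-oxygen bonds break and a carbon-oxygen single bond becomes a double bond; the members are steps that start from one molecule, taken from two public data sets and computed anew. The sorting looks at the changing bonds and at which of them share an atom, at nothing beyond in the molecule; the members hold up to 10 non-hydrogen atoms. The single reactant, `N[C:4](=O)[O:8][C:9](=O)[O:1]O`, gives two molecules: carbon dioxide, `O=[C:9]=[O:8]`, and `N[C:4](=O)[O:1]O`. C4-O1 is the new bond, joining the carbon with the amino group to the oxygen with the hydroxy group on it. C4-O8 breaks, which parts C4 from the bridging oxygen. C9-O1 breaks, which parts C9 from the peroxide end. C9-O8, a single bond in the reactant, rises to a double bond. At the saddle point C4, O8, C9 and O1 form a ring of four atoms. In the products C4 bears O1, and C9 bears two double-bonded oxygens. One level throughout, B3LYP-D3(BJ)/def2-SVP, gas phase, geometries and harmonic frequencies included; in this class one molecule passes through the saddle point; each barrier is taken from the minimum at the reactant end of the path. At absolute zero the vibrations still hold energy, the zero-point energy; its change up to the saddle point corrects the electronic barrier. This step has an electronic barrier of 37.2 kcal/mol; with zero-point energy it stands at 35.3 kcal/mol: a correction of -1.9 kcal/mol. 110 of this class's steps give a median correction of -2.7 kcal/mol; their middle four fifths span -3.4 kcal/mol to -1.6 kcal/mol; the step told here lies inside that range. To estimate a further step of this class, take 2.7 kcal/mol off its electronic barrier and expect to be within 1.1 kcal/mol, as for at least four in five counted steps. The rule's answer for this step is 34.5 kcal/mol, the calculated barrier 35.3 kcal/mol; they part by 0.8 kcal/mol: inside the margin.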